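The reaction as drawn is `c1cncc([C:10]([CH:4]=[C:2]=[O:8])=[O:3])c1.FC(F)(F)[CH:9]=[O:6]>>FC(F)(F)[C@@H:9]1[O:3][C:10](c2cccnc2)=[CH:4][C:2](=[O:8])[O:6]1`. Which groups sit on the reacting atoms of the ketene `[O:8]=[C:2]=[CH:4][C:10](=[O:3])c1cccnc1`? Here C2 is the central carbon of the ketene unit, doubly bonded to both O8 and C4. C4 bears one hydrogen and is joined to C10. C10 is a ketone carbon: it carries O3 by a double bond and also bears a pyridine ring. That ring is attached at the ring carbon two bonds from the ring nitrogen.

What does the second molecule bring? It is the aldehyde `[O:6]=[CH:9]C(F)(F)F`. Its carbon, C9, carries one hydrogen, a trifluoromethyl group and O6, which is bonded to C9 by a double bond. The trifluoromethyl group therefore stands directly on a reacting carbon, while the pyridine ring stands on C10, next to the ketone oxygen O3.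

The step drawn here, read from left to right, is a [4+2] cycloaddition of an alpha-oxoketene with a carbonyl compound to a 1,3-dioxin-4-one.

Which new bonds does the drawing demand? Two bonds form, and each joins one molecule to the other. O3-C9 forms between the ketone oxygen and the aldehyde carbon. C2-O6 forms between the central ketene carbon and the aldehyde oxygen. The chain O3, C10, C4, C2 thus supplies four atoms to the new ring, and the pair C9, O6 supplies two.

What happens to the bonds already present? C10-C4 rises to a double bond. O3-C10 drops to a single bond, as does C4-C2. C9-O6 also drops to a single bond. All atoms of the two starting molecules are kept in the product.

What does the product look like? It is `[O:8]=[C:2]1[CH:4]=[C:10](c2cccnc2)[O:3][C@@H:9](C(F)(F)F)[O:6]1`. Its ring has six atoms, in the order C9, O3, C10, C4, C2, O6, and O6 closes back onto C9. C9 now stands between the two ring oxygens and still bears its hydrogen and the trifluoromethyl group. C10 keeps the pyridine ring, C4 keeps its hydrogen, and C2 carries O8 as a carbonyl oxygen. C9 is a stereocentre in the product, drawn with one configuration.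

How far a bond has come means the share that it has made of its change in Wiberg bond order between the path's two ends; energies are electronic, at B3LYP-D3(BJ)/def2-SVP, in the gas phase, counted from the complex of the two partners. This step's barrier is 6.8 kcal/mol and its reaction energy -25.8 kcal/mol. At the saddle point O3-C9 measures 2.02 Å (bond order 0.26) and C2-O6 measures 2.13 Å (bond order 0.18).

21%: so far, on the mean, the two forming bonds have come at the saddle point; over 91 steps of the class, computed alike, the median is 24%, and the middle eight tenths run from 21% to 31%: this step lies at the lower edge of that span, within a point of its end. Cut in two at their median reaction energy, -23.1 kcal/mol, these steps part so: the more downhill half has its saddle points at a median of 23%, the other half at 27%: in this class the bonds have come less far at the saddle points of the more downhill steps; this step is of the more downhill half. Three classes, computed alike and ordered by their median reaction energies, each with that median and, behind it, the median of how far the bonds have come at its saddle points: 88 steps of the kind an allylboration of an aldehyde: -35.9 kcal/mol, 38%; this step's own class, 91 steps: -23.1 kcal/mol, 24%; 485 steps of the kind a cheletropic loss of sulfur dioxide from a 3-sulfolene to a diene: +1.0 kcal/mol, 54%. On a next step of this step's class allow for 7 points to either side of the class's median: eight of ten or more of its steps lie within that; less far the more downhill that next step is. At the more reliable ωB97M-V/def2-TZVP the median reaction energy for the cheletropic loss of sulfur dioxide from a 3-sulfolene to a diene would be about +14 kcal/mol in place of +1.0 kcal/mol.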